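`C[C:7](=[C:2](C)[CH3:3])[NH:9][C:6](N)=O`

A: Begin with the ring of six reacting atoms: C6, N9, C7, C2, C3 and H3. The reactant is `C[C:7](=[C:2](C)[CH3:3])[NH:9][C:6](N)=O`. N9 is bonded to the carbonyl carbon C6 on one side and to C7 on the other. C7 is drawn with a double bond to C2, and C2 bears the methyl carbon C3, which holds H3.

B: And the products?

A: They are `[H]/[N:9]=[C:7](\C)[C:2](C)=[CH2:3]` and `N[CH:6]=O`. H3 leaves the methyl group and ends on the carbonyl carbon. In labels: C6-H3 forms, C3-H3 breaks, N9-C6 breaks.

B: The skeleton between them has to be redrawn as well.

A: Yes. C3-C2 rises to a double bond, C7-C2 drops to a single bond, and N9-C7 rises to a double bond. The whole reaction is `C[C:7](=[C:2](C)[CH3:3])[NH:9][C:6](N)=O>>[H]/[N:9]=[C:7](\C)[C:2](C)=[CH2:3].N[CH:6]=O`.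

B: Then my questions. Does the path run through an intermediate? Where along it does the transition state lie? At that point, how does the nitrogen-carbon cleavage stand against the loss of the methyl hydrogen? And how high is the barrier?

A: Conventions come before any number. For the energies, what follows is electronic energy at B3LYP-D3(BJ)/def2-SVP in the gas phase wherever nothing else is named, with each barrier counted from the minimum at the reactant end of the path. For the bonds, the bond orders are of Wiberg's kind, in the IAO basis.

B: Fine. Start at the reactant end. I want to see how distant H3 is from C6, and the state of the two bonds that are to break.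

A: In the calculation, at 2% of the stretch of the path in which the bonds change the electronic energy at B3LYP-D3(BJ)/def2-SVP in the gas phase is 16.1 kcal/mol above the minimum at the reactant end of the path, with C6-H3 at 2.23 Å (bond order 0.01), C3-H3 at 1.10 Å (0.94), N9-C6 at 1.51 Å (0.94).

B: Now the shape of the path.

A: On that, the path runs in one stage.

B: Then the saddle point itself. Where is it?

A: The computed profile says that the transition state lies at 58% of the stretch of the path in which the bonds change. Look there at H3 between its two carbons, and at the gap between N9 and C6: at 58% of the stretch of the path in which the bonds change the electronic energy at B3LYP-D3(BJ)/def2-SVP in the gas phase is 63.6 kcal/mol above the minimum at the reactant end of the path, with C6-H3 at 1.38 Å (bond order 0.42), C3-H3 at 1.33 Å (0.49), N9-C6 at 2.05 Å (0.36).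

B: How is that position to be classed?

A: Judged by how far the bond changes have come, the transition state is central.

B: And of the two breaking bonds, which has come further there?

A: By the bond orders, at the transition state, N9-C6 is further along than C3-H3.

B: Give me the midpoints of the three bonds too.

A: N9-C6 is half changed at 46% of the stretch of the path in which the bonds change; C3-H3 is half changed at 59% of that stretch. For the new bond, C6-H3 is half changed at 59% of that stretch.

B: The barrier, then.

A: The top of this path corresponds to a 63.6 kcal/mol barrier in electronic energy above the minimum at the reactant end of the path at B3LYP-D3(BJ)/def2-SVP in the gas phase. A single-point energy on the same geometries yields a 70.1 kcal/mol barrier in electronic energy above the minimum at the reactant end of the path at ωB97M-V/def2-TZVP//B3LYP-D3(BJ)/def2-SVP in the gas phase.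

B: Finish at the product end. What remains between the two fragments, and where does H3 sit?

A: The optimised path shows that at 98% of the stretch of the path in which the bonds change the electronic energy at B3LYP-D3(BJ)/def2-SVP in the gas phase is 40.4 kcal/mol above the minimum at the reactant end of the path, with C6-H3 at 1.10 Å (bond order 0.85), C3-H3 at 1.89 Å (0.06), N9-C6 at 2.41 Å (0.06).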